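`COC(=O)CC[C@@:7]1([N:2](C)C)[N:9]=[N:1]1`

Look at the carbon that carries everything here. C7 sits in a three-membered ring with N9 and N1, and outside the ring it holds two groups. One is a dimethylamino group, attached through N2. The other is a chain of two methylene groups that ends in a methyl ester, which puts the ester carbonyl carbon third out from C7. C7 bears no hydrogen. The ring nitrogens N9 and N1 bear no substituent: each is bonded to C7 and to the other, with a double bond between them.

The step as drawn is `COC(=O)CC[C@@:7]1([N:2](C)C)[N:9]=[N:1]1>>COC(=O)CC[C:7][N:2](C)C.[N:9]#[N:1]`. As drawn, from left to right, this step is a loss of dinitrogen from a diazirine to a carbene.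

Two bonds break in this step, C7-N9 and C7-N1, and the ring is gone with them. N9 and N1 leave as one molecule. N9-N1 is a double bond in the diazirine and a triple bond in the dinitrogen, where neither nitrogen has any other partner. The new species on the other side of the arrow is the carbene: C7 now has two neighbours in place of four, N2 and the methylene next to it. C7-N2 is drawn as a single bond on both sides of the arrow. No bond in the chain or the ester group is touched as drawn, and the two methyl groups remain on N2.

Geometries from B3LYP-D3(BJ)/def2-SVP; on them electronic energies in the gas phase, barriers from the reactant at its lowest located minimum. At B3LYP/def2-SVP this step's barrier is 17.2 kcal/mol, at B3LYP-D3(BJ)/def2-SVP 20.3 kcal/mol: a move by +3.1 kcal/mol. That move has a median of -0.2 kcal/mol in its class (56 steps computed alike) and runs from -0.9 kcal/mol to +0.7 kcal/mol in eight of ten: this step lies over the upper end of that span. A small median move, -0.2 kcal/mol: what counts on a next step of this class computed alike is the allowance, 0.9 kcal/mol around the barrier at B3LYP/def2-SVP with the median added: it held in eight of ten or more of these steps. On this step itself 17.2 kcal/mol with the median added gives 17.0 kcal/mol, 3.3 kcal/mol from the 20.3 kcal/mol at B3LYP-D3(BJ)/def2-SVP: outside that allowance; taken as it is, the barrier at B3LYP/def2-SVP misses that at B3LYP-D3(BJ)/def2-SVP by 3.1 kcal/mol; this step is one of the 56 steps counted.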